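The step as drawn is `CC(C)S[C:5]([O:4][CH2:2][CH:3]=[CH2:9])=[S:1]>>CC(C)S[C:5](=[O:4])[S:1][CH2:9][CH:3]=[CH2:2]`. On the left, C5 carries the isopropylthio group, a double bond to S1 and a single bond to O4. O4 carries the allyl chain: C2 is its methylene carbon, joined to C3, and C3 is joined by a double bond to the terminal C9.

As drawn, from left to right, this step is a [3,3] rearrangement of an O-allylic thiono compound to the S-allylic thiolo compound, drawn as one step.

Which bonds have to change? S1-C9 forms and O4-C2 breaks. C5-O4 rises to a double bond, while S1-C5 drops to a single bond. Along the chain, C2-C3 rises to a double bond and C3-C9 drops to a single bond.

What does the transition state look like? S1, C5, O4, C2, C3 and C9 form a ring of six atoms, in a boat. The optimised structure has S1-C9 at 2.58 Å and O4-C2 at 1.92 Å at the transition state. The two ends of the path give an O4-C2 distance of 1.45 Å at the reactant end of the path and an S1-C9 distance of 1.84 Å at the product end of the path.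

Which of the two bonds has come further? Here, by bond order is meant the Wiberg bond order in the IAO basis, by charge the IAO charge, at B3LYP-D3(BJ)/def2-SVP. The saddle point has S1-C9 with a bond order of 0.31 at the transition state and O4-C2 with a bond order of 0.41. In terms of progress, S1-C9 has made 32% of its change in bond order, and O4-C2 has made 54% of its change in bond order. At the transition state, O4-C2 is further along than S1-C9. The step has a synchronicity of 0.74 at the transition state.

Where does this point lie between reactant and product? The two forming and breaking bonds have made 43% of their change in bond order on average at the transition state. This is a central transition state, and the path runs in one stage.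

What happens to the charge on the two heteroatoms of the ring? The calculation places -0.30 e on O4 at the reactant end of the path and -0.38 e on O4 at the transition state. The same comparison for sulfur has -0.20 e on S1 at the reactant end of the path and -0.18 e on S1 at the transition state.

How high is the climb to this saddle point? Unless the sentence names something else, read every energy as electronic energy with zero-point energy at ωB97X-D/def2-SVP on geometries from B3LYP-D3(BJ)/def2-SVP in the gas phase and every barrier as measured from the reactant at its lowest located minimum. The climb comes out as a barrier of 30.9 kcal/mol at ωB97X-D/def2-SVP//B3LYP-D3(BJ)/def2-SVP in the gas phase, in electronic energy with zero-point energy, above the reactant at its lowest located minimum.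

Where does the step end? Its end point lies at a reaction energy of -14.3 kcal/mol at ωB97X-D/def2-SVP//B3LYP-D3(BJ)/def2-SVP in the gas phase, in electronic energy with zero-point energy, between the reactant and the product, each at its lowest located minimum.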